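A: The problem as it is set. Take the rearrangement `C[C:9]1([N:1](O)[CH:6]=O)C[CH2:2]1>>C/[C:9](C[CH2:2][CH:6]=O)=[N:1]\O`. Wanted are the barrier and the lengths of the three forming and breaking bonds at the transition state. The convention: the level is B3LYP-D3/TZVP in the gas phase and the energies are given in electronic energy, unless something else is named; a barrier is counted from the reactant as the data set optimised it on its own.
Bond orders and charges are ours, at B3LYP-D3(BJ)/def2-SVP on the geometries of the RGD1 data set; the energies are that set's own, at B3LYP-D3/TZVP; the set assigned the saddle point to this reaction with a trained classifier, and it reports no path followed from it at a DFT level.
The data set lists this step in the opposite direction: the side told here as the reactant is the one that it lists as the product, and the barrier told here is counted from the data set's own energies of the saddle point and of that side.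

B: Begin with the drawings. What is bonded to what?

A: In the reactant C9 is a ring carbon of a cyclopropane. It bears a methyl group and the nitrogen N1, and C2 is one of the two ring methylene carbons. N1 bears a hydroxyl group and the formyl carbon C6. In the product the three-membered ring is gone. C2 is bonded to C6, and C9 is drawn with a double bond to N1, which keeps its hydroxyl group.

B: So which bonds change?

A: C2-C9 breaks, C6-N1 breaks, and C2-C6 forms. C9-N1 rises to a double bond. The formyl group leaves nitrogen and appears on the methylene carbon. The reacting atoms C2, C9, N1 and C6 make a ring of four atoms at the saddle point.

B: What would someone with only the drawings say about the height?

A: The forecaster reasoned that opening the small ring should help the step. It also expected help from trading the formyl-nitrogen bond for a carbon-carbon bond and from the new oxime. Against that, the forecaster argued that C6 would have to reach C2 while partly bonded to N1. It reasoned that such a compact four-centre arrangement should have poor overlap. The barrier was expected in the range of other shifts of this kind, with some relief from the ring opening.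

B: And the calculated height?

A: The calculation gives a barrier of 66.7 kcal/mol in electronic energy at B3LYP-D3/TZVP in the gas phase (above the reactant as the data set optimised it on its own). On the height: the blind forecast of 46.0 kcal/mol for the barrier in electronic energy at B3LYP-D3/TZVP in the gas phase (above the reactant as the data set optimised it on its own) lies 20.7 kcal/mol under the calculated value.

B: How do the two sides compare in energy?

A: The calculation gives a -11.4 kcal/mol reaction energy in electronic energy at B3LYP-D3/TZVP in the gas phase (between the molecules of the two sides, each as the data set optimised it on its own). For the way back it gives a 78.1 kcal/mol reverse barrier in electronic energy at B3LYP-D3/TZVP in the gas phase (above the product as the data set optimised it on its own).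

B: Now the geometry. What did the forecaster picture for the ring bond and the new bond?

A: The forecaster expected the ring bond to be considerably stretched at the saddle point. It reasoned that the new carbon-carbon bond would still be long there.

B: And the structure itself?

A: The saddle point shows lengths of 2.08 Å for C2-C9 and 1.57 Å for C6-N1 and 2.14 Å for C2-C6 at the transition state. On the ring bond: the forecast of 2.05 Å for C2-C9 is 0.03 Å shorter than the calculated value and counts as a hit. On the new bond: the forecast of 2.20 Å for C2-C6 is 0.06 Å longer than the calculated value and counts as a hit.

B: Lengths alone do not tell how much bonding is left. Do you have bond orders?

A: Yes, with one definition: by bond order is meant the Wiberg bond order in the IAO basis, by charge the IAO charge, at B3LYP-D3(BJ)/def2-SVP on the data set's geometries. For the two breaking bonds, the bond order of C6-N1 at the transition state, 0.75, is larger than that of C2-C9, 0.30. The new bond shows a C2-C6 bond order of 0.41 at the transition state, and the carbon-nitrogen bond of the four-membered ring that stays shows a C9-N1 bond order of 1.29.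

B: Put as shares of each bond's change?

A: On the two breaking bonds: C2-C9 has made 69% of its change in bond order, and C6-N1 has made 39% of its change in bond order. At the transition state, C2-C9 is further along than C6-N1. For the new bond, C2-C6 has made 41% of its change in bond order at the transition state.

B: Where does that place the transition state as a whole?

A: On average the three forming and breaking bonds stand at 50% of their change in bond order, and this is a central transition state.

B: Is charge separated within the four-membered ring?

A: The methylene carbon and the formyl carbon appear as C2 with a charge of -0.43 e at the transition state and C6 with a charge of 0.26 e. The other two ring members appear as N1 with a charge of -0.08 e and C9 with a charge of 0.26 e.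

B: Then close it.

A: Answer: a barrier of 66.7 kcal/mol in electronic energy at B3LYP-D3/TZVP in the gas phase (above the reactant as the data set optimised it on its own); C2-C9 at 2.08 Å and C6-N1 at 1.57 Å and C2-C6 at 2.14 Å at the transition state.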